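The question: when `C[CH:4]=[N+:7]=[N-:2]` meets `COc1ccc(C[C:8]#[CH:1])cc1`, how do the two orientations of the ring closure compare?

In the first molecule C4 bears a methyl group and one hydrogen. It is bonded to N7, which is bonded in turn to the terminal N2. As drawn, N7 has the formal positive charge and N2 the formal negative charge. In the second molecule a triple bond joins C8 and C1. C1 bears one hydrogen. C8 bears a methylene group, and this leads to a benzene ring with a methoxy group in the para position. The reacting ends are C4 and N2 on one side, C8 and C1 on the other.

Two pairings are possible. The substituted carbon at carbon path is `C[CH:4]=[N+:7]=[N-:2].COc1ccc(C[C:8]#[CH:1])cc1>>COc1ccc(C[C:8]2=[CH:1][N:2]=[N:7][C@@H:4]2C)cc1`. Here C4-C8 and N2-C1 form. In this product the methyl-bearing C4 stands next to C8, the carbon with the benzyl group. The substituted carbon at nitrogen path is `C[CH:4]=[N+:7]=[N-:2].COc1ccc(C[C:8]#[CH:1])cc1>>COc1ccc(C[C:8]2=[CH:1][C@H:4](C)[N:7]=[N:2]2)cc1`. Here C4-C1 and N2-C8 form, and C8 ends up bonded to N2. On both paths C4-N7 drops to a single bond. Each ring of five atoms has a carbon-carbon double bond between C8 and C1 and a nitrogen-nitrogen double bond between N7 and N2.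

From the structures one would expect C4 to be the attacking end of the first molecule. C1 would be the alkyne end best placed to receive it. The forecaster reasoned that the best overlap would come from joining C4 to C1, with N2 closing onto C8. The forecaster argued that the rival orientation would bring the methyl group and the benzyl group against each other at the new carbon-carbon bond. The forecaster expected that the substituted carbon at nitrogen path would have the lower barrier.

Unless something else is named, barriers are counted from the separated molecules and given in electronic energy, in the gas phase, at ωB97M-V/def2-TZVP//B3LYP-D3(BJ)/def2-SVP. Now the barriers. The blind forecast that the substituted carbon at nitrogen path would have the lower barrier does not hold: the barrier in electronic energy above the separated molecules at ωB97M-V/def2-TZVP//B3LYP-D3(BJ)/def2-SVP in the gas phase on the substituted carbon at carbon path, 13.7 kcal/mol, and that on the substituted carbon at nitrogen path, 14.6 kcal/mol, are about the same. In the calculation, the barrier in electronic energy above the separated molecules at ωB97M-V/def2-TZVP//B3LYP-D3(BJ)/def2-SVP in the gas phase of the substituted carbon at nitrogen path and that of the substituted carbon at carbon path lie 0.9 kcal/mol apart, which counts as about the same. The substituted carbon at carbon path and the substituted carbon at nitrogen path lie too close to name a winner.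

Next come the two saddle points, where the reacting atoms form a ring of five atoms on each path. The bond orders are of Wiberg's kind, in the IAO basis and the charges are IAO charges, at B3LYP-D3(BJ)/def2-SVP. The transition state is early in both paths. The optimised structure of one saddle point has C4-C8 at 2.27 Å and N2-C1 at 2.32 Å at the transition state of the substituted carbon at carbon path. Its rival has C4-C1 at 2.25 Å and N2-C8 at 2.39 Å at the transition state of the substituted carbon at nitrogen path. In both, these are the carbon-carbon contact and the carbon-nitrogen contact of the bonds in the making.

At the outer atoms of `C[CH:4]=[N+:7]=[N-:2]`, the two paths are about the same in the charge on C4 and the charge on N2, all at the transition state. The next atoms to look at are the two alkyne carbons. One saddle point carries -0.07 e on C8 at the transition state of the substituted carbon at carbon path and -0.26 e on C1. The other carries -0.06 e on C8 at the transition state of the substituted carbon at nitrogen path and -0.26 e on C1.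

For the two products, `COc1ccc(CC2=CN=N[C@@H]2C)cc1` and `COc1ccc(CC2=C[C@H](C)N=N2)cc1`, the reaction energy in electronic energy between the separate, relaxed molecules of the two sides at ωB97M-V/def2-TZVP//B3LYP-D3(BJ)/def2-SVP in the gas phase on the substituted carbon at carbon path, -59.9 kcal/mol, and that on the substituted carbon at nitrogen path, -60.9 kcal/mol, are about the same. Finally, the barrier in electronic energy above the separated molecules at B3LYP-D3(BJ)/def2-SVP in the gas phase on the substituted carbon at carbon path, 10.3 kcal/mol, is lower than that on the substituted carbon at nitrogen path, 11.4 kcal/mol.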